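In `C=[CH:9][N:3](N)[C@@H:4](O)[O:2]C>>N/[N:3]=[CH:4]/O.C=[CH:9][O:2]C`, C9-O2 forms, while N3-C9 and C4-O2 break. By its class are meant the steps of two public data sets, computed anew, that share its pattern of bonds formed, broken and changed in order between the same elements. The reactant is a single open-chain molecule, and its reacting atoms lie along one chain in the order C9, N3, C4, O2. N3 is the substituted nitrogen of a hydrazine unit: it carries an amino group, a vinyl group attached through C9, and C4. C9 is the inner carbon of that vinyl group, with one hydrogen of its own and a double bond to the methylene end. C4 is the stereocentre of the molecule and bears one hydrogen, a hydroxyl group, N3 and O2. O2 is the oxygen of a methoxy group, bonded to C4 and to its methyl carbon. In the reactant C9 and O2, the two ends of the chain, share no bond. At the saddle point the reacting atoms form a ring of four atoms. The amino, hydroxyl and methyl groups and the carbon-carbon double bond stand outside the bonds that change, and no hydrogen moves. C4-N3 rises to a double bond. The one molecule comes apart into two. One product, `N/[N:3]=[CH:4]/O`, has N3 bearing the amino group and C4 bearing its hydrogen and hydroxyl group, with the stereocentre gone; the other, `C=[CH:9][O:2]C`, methyl vinyl ether, has O2 bearing the vinyl group through C9 beside its methyl group. On geometries from B3LYP-D3(BJ)/def2-SVP throughout: electronic energies in the gas phase, with barriers from the minimum at the reactant end of the path. 73.2 kcal/mol at B3LYP/def2-SVP, 73.5 kcal/mol at B3LYP-D3(BJ)/def2-SVP: this step's barrier moves by +0.3 kcal/mol between the two. Of its class 143 steps are computed alike: for them that move has a median of -0.3 kcal/mol, and eight of ten lie between -1.0 kcal/mol and +0.3 kcal/mol: this step lies at the upper edge of that span. The class's median move, -0.3 kcal/mol, is small: what counts on a next step of this class computed alike is the allowance: the barrier at B3LYP/def2-SVP with the median added came within 0.7 kcal/mol of the barrier at B3LYP-D3(BJ)/def2-SVP in eight of ten or more of these steps. This step's own sum, 72.9 kcal/mol, misses its barrier at B3LYP-D3(BJ)/def2-SVP by 0.6 kcal/mol: within the allowance; with nothing added the two barriers lie 0.3 kcal/mol apart; this step is one of the 143 steps counted.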